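Student: What happens, bond by bond, in this step between an amine borane and a fluorinated aldehyde?

Tutor: Let us start from the drawing: `C1CC([NH2+:8][BH3-:5])C1.FC[CH:7]=[O:3]>>C1CC([NH:8][BH2:5])C1.FC[CH2:7][OH:3]`. The left-hand partner is `C1CC([NH2+:8][BH3-:5])C1`. It contains a four-membered carbon ring. Its nitrogen, N8, carries that ring, the boron B5, the hydrogen H8 and one other hydrogen, and it is drawn with a positive formal charge. B5 carries H5 and two other hydrogens, and it is drawn with a negative formal charge. The other partner is `FC[CH:7]=[O:3]`. There C7 is double-bonded to O3 and carries one hydrogen, and next to C7 stands a methylene group bearing a fluorine atom.

Comparing the two sides of the arrow, two bonds must form, H8-O3 and H5-C7, and two must break, H8-N8 and B5-H5. C7-O3 drops to a single bond. The right-hand side holds `[BH2:5][NH:8]C1CCC1`, with N8 and B5 still joined and no formal charges, and the alcohol `[OH:3][CH2:7]CF`, with the former H5 on C7 and the former H8 on O3.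

The step drawn here, read from left to right, is a transfer of two hydrogens from an amine borane to a carbonyl group.

Two things need stating now that we turn to the path. What follows is electronic energy at B3LYP-D3(BJ)/def2-SVP in the gas phase, with each barrier counted from the complex of the two partners, wherever nothing else is named. The bond orders are of Wiberg's kind, in the IAO basis.

The atoms to watch are H5, with its bonds to B5 and C7, and H8, with its bonds to N8 and O3. The point at 25% of the stretch of the path in which the bonds change has an electronic energy at B3LYP-D3(BJ)/def2-SVP in the gas phase of 5.5 kcal/mol above the complex of the two partners, with 1.63 Å for H8-O3 (bond order 0.12), 1.72 Å for H5-C7 (0.17), 1.05 Å for H8-N8 (0.77), 1.26 Å for B5-H5 (0.77).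

Where along the way does the transition state lie? The transition state lies at 44% of the stretch of the path in which the bonds change. How high is the climb to it? The calculation puts it at a 7.5 kcal/mol barrier at B3LYP-D3(BJ)/def2-SVP in the gas phase, in electronic energy, above the complex of the two partners. Beside it stands a 12.0 kcal/mol barrier at ωB97M-V/def2-TZVP//B3LYP-D3(BJ)/def2-SVP in the gas phase, in electronic energy, above the complex of the two partners.

How far have the four forming and breaking bonds come at that point? At the transition state the four forming and breaking bonds stand, on average, at 37% of their change in bond order; under 40% counts as early and over 60% as late, so it is early; the per cent of the stretch measures something else, the place on the way.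

Do H8-O3 and H8-N8, the two bonds of H8, change together or one after the other? Along the path H8-O3 and H8-N8 change together. How do the two bonds of H5, B5-H5 and H5-C7, stand against each other at the transition state? B5-H5 and H5-C7 are about equally far along at the transition state. The path has a single stage.

Look again at H8-N8 and B5-H5, the two bonds that break. The point at 96% of the stretch of the path in which the bonds change has an electronic energy at B3LYP-D3(BJ)/def2-SVP in the gas phase of 12.3 kcal/mol below the complex of the two partners, with 0.98 Å for H8-O3 (bond order 0.79), 1.11 Å for H5-C7 (0.88), 1.86 Å for H8-N8 (0.08), 1.97 Å for B5-H5 (0.06). From the point at 96% of that stretch the energy has 5.8 kcal/mol yet to fall to the minimum at the product end of the path. The step has a reaction energy of -18.1 kcal/mol at B3LYP-D3(BJ)/def2-SVP in the gas phase, in electronic energy, between the minima at the two ends of the path.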